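The two substrates differ at one ring carbon. In `O=c1o[cH:1][cH:2][cH:6][c:8]1C(F)(F)F` a trifluoromethyl group sits on C8, the carbon next to the ring carbonyl, while C6, C2 and C1 each carry hydrogen, and C1 is bonded to the ring oxygen. In `O=c1o[cH:1][cH:2][cH:6][c:8]1Cl` a chlorine sits on C8, and nothing else in the ring is altered. The partner in both cases is `CC(C)(C)[C:3]#[CH:4]`, with a tert-butyl group on C3 and hydrogen on C4. The reaction as drawn for the trifluoromethyl member is `O=c1o[cH:1][cH:2][cH:6][c:8]1C(F)(F)F.CC(C)(C)[C:3]#[CH:4]>>CC(C)(C)[C:3]1=[CH:4][C@H:1]2OC(=O)[C@:8]1(C(F)(F)F)[CH:6]=[CH:2]2`: C8-C3 forms and C1-C4 forms, and the chloro member joins the same atoms. The varied group thus stands on an atom that gains a bond. The new bond C8-C3 joins the carbon bearing that group to the carbon bearing the tert-butyl group, and C1-C4 joins two carbons that each carry hydrogen.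

From the structures one would expect the size of the trifluoromethyl group to count against it next to the tert-butyl group. The forecaster expected C8-C3 to stay long at the transition state and that cost of size to ease with it. The forecaster reasoned that the trifluoromethyl group would lower the empty orbital of the ring further than chlorine would. It concluded that this electronic effect should decide and that the trifluoromethyl member would have the lower barrier. It expected what remained of the cost of size to narrow the margin.

Energies are given in electronic energy at ωB97M-V/def2-TZVP//B3LYP-D3(BJ)/def2-SVP in the gas phase, unless something else is named, and a barrier is counted from the separated molecules. The blind forecast that the trifluoromethyl member would have the lower barrier does not hold: the barrier in electronic energy above the separated molecules at ωB97M-V/def2-TZVP//B3LYP-D3(BJ)/def2-SVP in the gas phase for the chloro member, 24.4 kcal/mol, is lower than that for the trifluoromethyl member, 26.0 kcal/mol. On the margin between the two members, the blind forecast of 1.5 kcal/mol for the gap by which the trifluoromethyl member would lie below the other, both barriers taken in electronic energy above the separated molecules at ωB97M-V/def2-TZVP//B3LYP-D3(BJ)/def2-SVP in the gas phase, came out 3.1 kcal/mol too large. Read from the chloro member to the trifluoromethyl member, the barrier in electronic energy above the separated molecules at ωB97M-V/def2-TZVP//B3LYP-D3(BJ)/def2-SVP in the gas phase of the trifluoromethyl member lies 1.6 kcal/mol above that of the chloro member.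

The transition states come next. By bond order is meant the Wiberg bond order in the IAO basis, by charge the IAO charge, at B3LYP-D3(BJ)/def2-SVP. In the calculation, the transition state is early in both members. The varied group sits on one end of C8-C3, and that bond is the one to look at. At the transition state of the trifluoromethyl member, C8-C3 is less advanced than C1-C4, and at the transition state of the chloro member, C1-C4 is further along than C8-C3. How evenly do the two new bonds form? The synchronicity at the transition state of the chloro member, 0.62, is larger than that at the transition state of the trifluoromethyl member, 0.56. At the carbon that carries the varied group, the charge on C8 at the transition state of the trifluoromethyl member, -0.17 e, is more negative than that at the transition state of the chloro member, -0.10 e. At the alkyne end of the same bond, the charge on C3 at the transition state of the trifluoromethyl member, 0.05 e, is more positive than that at the transition state of the chloro member, 0.01 e. The two members are about the same in the mean share of their change in bond order that the two forming bonds have made, the charge on C1 and the charge on C4, all at the transition state.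

The step ends at the bicyclic product. Between the two sides of the reaction, the reaction energy in electronic energy between the separate, relaxed molecules of the two sides at ωB97M-V/def2-TZVP//B3LYP-D3(BJ)/def2-SVP in the gas phase for the trifluoromethyl member, -32.1 kcal/mol, is higher than that for the chloro member, -35.0 kcal/mol. The barriers can also be read at the level of the geometries. The barrier in electronic energy above the separated molecules at B3LYP-D3(BJ)/def2-SVP in the gas phase for the trifluoromethyl member, 18.9 kcal/mol, is higher than that for the chloro member, 17.6 kcal/mol.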